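Notes to self on the proton shift in `C=[NH+:4]/C(C)=[C-:1]\[CH:2]=[CH2:5]`, starting at the reactant end with all bonds as drawn.

The reactant is `[CH2:5]=[CH:2]/[C-:1]=C(/C)[NH+:4]=C`. N4 carries the formal positive charge and the hydrogen H4. It is double bonded to a methylene group and single bonded to the methyl-bearing carbon. That carbon is double bonded to C1, which carries the formal negative charge. C1 is single bonded to C2, and C2 is double bonded to the terminal methylene C5. The product is `C=NC(C)=C=CC`, with labels `C=[N:4]C(C)=[C:1]=[CH:2][CH3:5]`. There the former H4 sits on C5, which has become a methyl group, N4 is neutral, and C1 is the middle carbon of a cumulated pair of double bonds.

Bookkeeping from the drawings: N4-H4 breaks. C5-H4 forms. C2-C1 rises to a double bond. C5-C2 drops to a single bond. Counting round from H4 through N4, the methyl-bearing carbon, C1, C2 and C5 gives six atoms, so the reacting atoms close a ring of six at the transition state.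

Questions for the walk along the path. Where on the path does the transition state lie? How high is it? Do the two bonds to H4 change one after the other, or do they go as a pair? Where does H4 stand between N4 and C5 on the way up, and where at the end?

Conventions, once, so I do not mix things up afterwards: charges are IAO charges and bond orders are Wiberg bond orders in the IAO basis. For the energies, barriers are counted from the minimum at the reactant end of the path; unless something else is named they are given in electronic energy, in the gas phase, at B3LYP-D3(BJ)/def2-SVP.

On the way up, the thing to look at is H4 and its two distances, one to the nitrogen it leaves and one to the carbon it goes to. The calculation gives this position: 26% into the stretch of the path in which the bonds change, the electronic energy at B3LYP-D3(BJ)/def2-SVP in the gas phase stands at 6.7 kcal/mol above the minimum at the reactant end of the path; C5-H4 is 1.71 Å long (bond order 0.18), N4-H4 is 1.11 Å long (0.67).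

Next, the top of the path. On its location, the transition state lies at 37% of the stretch of the path in which the bonds change. For the height the calculation gives a 10.6 kcal/mol barrier in electronic energy above the minimum at the reactant end of the path at B3LYP-D3(BJ)/def2-SVP in the gas phase. Single points on the same geometries give a 12.5 kcal/mol barrier in electronic energy above the minimum at the reactant end of the path at ωB97M-V/def2-TZVP//B3LYP-D3(BJ)/def2-SVP in the gas phase.

Now the question of sequence for the two bonds to H4. According to the calculation, along the path N4-H4 and C5-H4 change together. As for the overall shape, the path runs in one stage.

What remains is the product end. Look again at H4: its distance to C5, which is now a methyl carbon, and its distance to the nitrogen it came from, along with the energy there. Close to the end of the bond changes the calculation gives: 99% into the stretch of the path in which the bonds change, the electronic energy at B3LYP-D3(BJ)/def2-SVP in the gas phase stands at -13.1 kcal/mol above the minimum at the reactant end of the path; C5-H4 is 1.11 Å long (bond order 0.89), N4-H4 is 2.15 Å long (0.03).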